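Which bonds have to be made and broken, reading from left to right in `CC[C@H:4]([CH:3]=[CH2:9])[N+:1](C)(C)[O-:5]>>CC/[CH:4]=[CH:3]/[CH2:9][O:5][N:1](C)C`?

As drawn, from left to right, this step is a [2,3]-Meisenheimer rearrangement of an allylic amine oxide.

C9-O5 is the new bond, and C4-N1 breaks.

What sits at these atoms in the reactant? N1 bears a formal positive charge, two methyl groups, O5 and C4. O5 bears a formal negative charge. C4 is a stereocentre carrying one hydrogen, an ethyl group, N1 and C3. C3 and C9 share a terminal double bond, with C9 as its methylene end.

What becomes of the carbon chain? C9-C3 drops to a single bond, and C3-C4 rises to a double bond, drawn trans, with the ethyl group on C4.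

What does the product look like at the heteroatoms? Every atom of the product is formally neutral, and O5 stands between N1 and C9.

Every barrier is taken from the reactant at its lowest located minimum; a solvent model enters by single points alone, on the geometries optimised in the gas phase; every barrier here is an electronic energy at B3LYP-D3(BJ)/def2-SVP.

The barrier of this step is 10.6 kcal/mol in the gas phase, 12.9 kcal/mol in a conductor-like polarizable continuum model of toluene: the change of medium shifts the barrier by +2.3 kcal/mol.

Across the 91 steps counted in this class, the same change of medium shifts the barrier by +2.4 kcal/mol in the median, and by +1.1 kcal/mol to +3.1 kcal/mol in eight of ten; this step, itself not counted, lies within that span.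

When a further step of the class is taken up, to get the barrier in the conductor-like model of toluene, add 2.4 kcal/mol to the one in the gas phase, plus or minus 1.3 kcal/mol, the farthest that the span runs from its median; such a margin leaves the continuum model's own error aside; with 1.3 kcal/mol of margin on 2.4 kcal/mol, eight cases of ten share the sign of the shift, while its size runs from +1.1 kcal/mol to +3.1 kcal/mol: which way is settled, how far is not.

This step's barrier by the rule is 10.6 kcal/mol plus 2.4 kcal/mol, which is 13.0 kcal/mol; the barrier computed in the conductor-like model of toluene is 12.9 kcal/mol; the two lie 0.1 kcal/mol apart, inside the margin; with nothing added the gap would be 2.3 kcal/mol. B3LYP-D3(BJ)/def2-SVP puts this step's gas-phase barrier too low: on the same geometries ωB97M-V/def2-TZVP gives 21.1 kcal/mol.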